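`C[C@H:9]([N:6]=[C:8]=O)[OH:2]`

C9 carries four groups in the reactant: a methyl group, a hydrogen, the hydroxyl oxygen O2 and the nitrogen N6. N6 is doubly bonded to C8, and C8 is doubly bonded to a second oxygen, so an isocyanate group stands directly on the alcohol carbon. C9 is drawn as a stereocentre. The reaction as drawn is `C[C@H:9]([N:6]=[C:8]=O)[OH:2]>>C/[CH:9]=[N:6]\[C:8](=O)[OH:2]`. Reactant and product hold the same atoms, so the two are isomers. In the product O2, with its hydrogen, is bonded to C8, which also keeps its doubly bonded oxygen. C9 now bears the methyl group, a hydrogen and N6 alone, and the stereocentre is gone. N6 stays bonded to both carbons.

Four bonds change. O2-C8 forms and C9-O2 breaks. N6-C8 drops to a single bond, and C9-N6 rises to a double bond. The methyl group and the oxygen on C8 take part in none of these changes. At the transition state the reacting atoms form a ring of four atoms: C9, N6, C8 and O2.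

The forecaster reasoned that a carbon cumulated between nitrogen and oxygen would be strongly electrophilic. A neighbouring hydroxyl group should add to such a carbon readily, so O2-C8 would be expected to develop ahead of the loss of C9-O2. Breaking C9-O2 was thought to be harder, with assistance expected from the lone pair of N6 as the new double bond to C9 took shape. The forecaster concluded that one barrier would be crossed in two recognizable stages. The forecaster argued that the four-membered geometry would force poor orbital overlap and that the oxygen would have to be shared between two carbons at once. Heteroatom assistance should still hold the barrier below the cost of a purely concerted four-centre shift between carbons. The forecaster judged that the product would be comparable in energy to the reactant or somewhat lower. With one bond largely made and the other partly broken, the transition state should be central.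

For the path itself, energies are given in electronic energy at B3LYP-D3(BJ)/def2-SVP in the gas phase, unless something else is named, and a barrier is counted from the minimum at the reactant end of the path. For the bonds, by bond order is meant the Wiberg bond order in the IAO basis. Where does O2 stand between C8 and C9 partway up the profile? 24% into the stretch of the path in which the bonds change, the electronic energy at B3LYP-D3(BJ)/def2-SVP in the gas phase stands at 33.2 kcal/mol above the minimum at the reactant end of the path; O2-C8 is 1.83 Å long (bond order 0.30), C9-O2 is 1.61 Å long (0.80).

Next comes the summit of the profile, the saddle point that links the two sides. Where along the path does it lie? The transition state lies at 50% of the stretch of the path in which the bonds change. What do the two bonds to O2 look like there? 50% into the stretch of the path in which the bonds change, the electronic energy at B3LYP-D3(BJ)/def2-SVP in the gas phase stands at 48.3 kcal/mol above the minimum at the reactant end of the path; O2-C8 is 1.59 Å long (bond order 0.66), C9-O2 is 1.90 Å long (0.42). From this summit the calculation arrives at a barrier in electronic energy above the minimum at the reactant end of the path at B3LYP-D3(BJ)/def2-SVP in the gas phase that comes to 48.3 kcal/mol. Beside it stands a barrier in electronic energy above the minimum at the reactant end of the path at ωB97M-V/def2-TZVP//B3LYP-D3(BJ)/def2-SVP in the gas phase that comes to 47.5 kcal/mol. For the height of the saddle point, the blind forecast of 32.0 kcal/mol for the barrier in electronic energy above the minimum at the reactant end of the path at B3LYP-D3(BJ)/def2-SVP in the gas phase lies 16.3 kcal/mol under the calculated value. The blind forecast that the transition state would be central holds: judged by how far the bond changes have come, the transition state is central.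

Beyond the saddle point the same two distances are the ones to read. 75% into the stretch of the path in which the bonds change, the electronic energy at B3LYP-D3(BJ)/def2-SVP in the gas phase stands at 37.3 kcal/mol above the minimum at the reactant end of the path; O2-C8 is 1.44 Å long (bond order 0.90), C9-O2 is 2.19 Å long (0.11). The point at 75% of that stretch is not the path's end: its energy stands 37.7 kcal/mol above the minimum at the product end of the path. Overall the step has a reaction energy of -0.4 kcal/mol in electronic energy between the minima at the two ends of the path at B3LYP-D3(BJ)/def2-SVP in the gas phase. What form does the profile take as a whole? The blind forecast that the path would run in two stages does not hold: the path has a single stage. Do the two oxygen bonds change together or one after the other? O2-C8 reaches half of its change at 41% of the stretch of the path in which the bonds change, and C9-O2 reaches half of its change at 45% of that stretch. On that sequence, the blind forecast that O2-C8 would change before C9-O2 along the path stays open: the calculation does not settle it.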